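Notes to self on the nitrile oxide plus chloropropene case. What the forecaster could see: the drawn structures, the list of bonds that change, the method and the medium. What it could not see: any energy, any length, any bond order from the calculation.

Structures to start with. The whole reaction is `CC(C)[C:8]#[N+:2][O-:6].C[C:7](Cl)=[CH2:5]>>CC(C)[C:8]1=[N:2][O:6][CH2:5][C@:7]1(C)Cl`. For naming, partner A is `CC(C)[C:8]#[N+:2][O-:6]`, which bears N2, O6 and C8, and partner B is `[CH2:5]=[C:7](C)Cl`, which bears C5 and C7. In partner A the isopropyl group sits on C8, C8 is drawn triply bonded to N2, and N2 carries the formal positive charge next to the formally negative O6. In partner B, C7 bears the methyl group and the chlorine, and C5 is the methylene end. As drawn, C8-C7 forms and O6-C5 forms, so a five-membered ring closes in the product `CC(C)[C:8]1=[N:2][O:6][CH2:5][C@:7]1(C)Cl`. Along the way C8-N2 drops to a double bond and C7-C5 drops to a single bond.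

Now the forecast, retold. The forecaster reasoned that neither the alkyl group on the dipole nor the chlorine on the alkene would give strong activation. It therefore expected a barrier typical of an unactivated addition of this kind, somewhat raised by the two substituents on C7. For the geometry, the forecaster thought that oxygen would engage the open methylene end readily, so that O6-C5 should be the tighter of the two contacts. It expected C8-C7 to be the longer one, since the forecaster pictured both of those carbons as heavily substituted. The forecaster argued that trading two pi bonds for two sigma bonds should release a lot of energy, so that the saddle point should come early.

On to the calculation, geometry before energy. As for the course of the reaction, the path has a single stage, and the reacting atoms form a ring of five atoms at the saddle point. The optimised saddle point has C8-C7 at 2.18 Å at the transition state. On this carbon-carbon contact, the forecast of 2.40 Å for C8-C7 was 0.22 Å too long. For reference, the finished ring has C8-C7 at 1.51 Å at the product end of the path. The other contact comes out as O6-C5 at 2.24 Å at the transition state. The forecast of 2.20 Å for O6-C5 was 0.04 Å too short, which counts as a hit. In the finished ring the same pair shows O6-C5 at 1.43 Å at the product end of the path.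

How far have the bonds come? A convention note belongs here: bond orders are Wiberg bond orders in the IAO basis and charges are IAO charges, at B3LYP-D3(BJ)/def2-SVP. In these terms C8-C7 stands at 32% of its change in bond order at the transition state, and O6-C5 stands at 29% of its change in bond order. Side by side, the bond order of C8-C7 at the transition state, 0.32, and that of O6-C5, 0.27, are about the same. The old multiple bonds show a bond order of 2.10 for C8-N2 at the transition state and a bond order of 1.59 for C7-C5. Worth keeping too is a synchronicity of 0.94 at the transition state. Averaged, on average the two forming bonds stand at 30% of their change in bond order at the transition state. Where the saddle point lies on the path: the blind forecast that the transition state would be early holds: the saddle point is early.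

Charge flow between the fragments is quickly noted: the analysis finds a net charge of 0.00 e on partner A at the transition state and a net charge of 0.00 e on partner B at the transition state.

Finally the energies. Convention for these notes: the level is B3LYP-D3(BJ)/def2-TZVP//B3LYP-D3(BJ)/def2-SVP in the gas phase and the energies are given in electronic energy, unless something else is named; a barrier is counted from the separated molecules. Ring closure comes with a reaction energy of -35.9 kcal/mol in electronic energy between the separate, relaxed molecules of the two sides at B3LYP-D3(BJ)/def2-TZVP//B3LYP-D3(BJ)/def2-SVP in the gas phase. The climb to the saddle point is a barrier in electronic energy above the separated molecules at B3LYP-D3(BJ)/def2-TZVP//B3LYP-D3(BJ)/def2-SVP in the gas phase that comes to 15.5 kcal/mol. Against that number, the blind forecast of 13.0 kcal/mol for the barrier in electronic energy above the separated molecules at B3LYP-D3(BJ)/def2-TZVP//B3LYP-D3(BJ)/def2-SVP in the gas phase was 2.5 kcal/mol too low. On the same geometries the more reliable ωB97M-V/def2-TZVP gives this step a reaction energy of -46.2 kcal/mol.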